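The bonds at issue in `COC(OC)[C:4]1=[C:2](C)[C@H:6]2CC[C@@H:3]1[C:1]2=[O:7]>>COC(OC)[C:4]1=[CH:3]CC[CH:6]=[C:2]1C.[C-:1]#[O+:7]` are C6-C1 and C3-C1: both break, and no bond forms between atoms that were apart. In the ketone, C1 is a one-carbon bridge that carries O7 and is joined to C6 and C3 across a six-membered ring. That ring holds the double bond C2-C4, with a methyl group on C2 and the dimethoxymethyl group on C4. On the right-hand side, C1 and O7 stand as carbon monoxide, and the six-membered ring remains as a diene. As drawn, C6-C2 rises to a double bond, C4-C3 rises to a double bond, C1-O7 rises to a triple bond and C2-C4 drops to a single bond.

The step drawn here, read from left to right, is a cheletropic loss of carbon monoxide from a cyclic ketone to a diene.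

How high does the saddle point of this step lie above the ketone, and where do the separate products lie? How far do these two numbers differ from one level to another?

The saddle point and the minima on both sides were optimised at B3LYP-D3(BJ)/def2-SVP, and each other level named below is a single point on those structures. The level is B3LYP-D3(BJ)/def2-SVP in the gas phase, the energies are given in electronic energy and a barrier is counted from the reactant at its lowest located minimum, unless something else is named. For the step as drawn, the calculation finds a barrier of 35.7 kcal/mol above the reactant at its lowest located minimum, in electronic energy at B3LYP-D3(BJ)/def2-SVP in the gas phase. The two sides of the step stand apart by a reaction energy of 12.6 kcal/mol between the separate, relaxed molecules of the two sides, in electronic energy at B3LYP-D3(BJ)/def2-SVP in the gas phase.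

Next on the same structures comes B3LYP/def2-SVP, which carries the same basis set. On those geometries the calculation yields a barrier of 37.4 kcal/mol above the reactant at its lowest located minimum, in electronic energy at B3LYP/def2-SVP//B3LYP-D3(BJ)/def2-SVP in the gas phase. For the two sides it yields a reaction energy of 8.7 kcal/mol between the separate, relaxed molecules of the two sides, in electronic energy at B3LYP/def2-SVP//B3LYP-D3(BJ)/def2-SVP in the gas phase. In electronic energy in the gas phase, the change from B3LYP-D3(BJ)/def2-SVP to B3LYP/def2-SVP//B3LYP-D3(BJ)/def2-SVP raises the barrier, counted from the reactant at its lowest located minimum, by 1.7 kcal/mol.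

The third level is M06-2X/6-311+G(d,p), with a functional and a basis set of its own. On the same geometries the calculation comes to a barrier of 36.9 kcal/mol above the reactant at its lowest located minimum, in electronic energy at M06-2X/6-311+G(d,p)//B3LYP-D3(BJ)/def2-SVP in the gas phase. Between the ketone and the products stands a reaction energy of 7.8 kcal/mol between the separate, relaxed molecules of the two sides, in electronic energy at M06-2X/6-311+G(d,p)//B3LYP-D3(BJ)/def2-SVP in the gas phase. In electronic energy in the gas phase, the change from B3LYP-D3(BJ)/def2-SVP to M06-2X/6-311+G(d,p)//B3LYP-D3(BJ)/def2-SVP raises the barrier, counted from the reactant at its lowest located minimum, by 1.2 kcal/mol.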